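Notes to self, structures first: `c1ccc([C:7]#[N+:2][S-:8])cc1.CCOC(=O)C[C:6]#[CH:3]>>CCOC(=O)C[c:6]1[s:8][n:2][c:7](-c2ccccc2)[cH:3]1`. In the nitrile sulfide, C7 carries the phenyl ring and is triply bonded to N2, which bears the formal positive charge, and S8, on N2, bears the formal negative charge. On the alkyne, C3 is the terminal carbon and carries a hydrogen. C6 carries a methylene group, and that methylene is attached to the ethyl ester group, so the ester stands one carbon away from C6. Two bonds form: C7-C3 and S8-C6. The product `CCOC(=O)Cc1cc(-c2ccccc2)ns1` has a five-membered ring of sulfur, nitrogen and three carbons, with the phenyl ring and the ester-bearing methylene as its two substituents.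

As drawn, from left to right, this step is a 1,3-dipolar cycloaddition of a nitrile sulfide to an alkyne.

What is open: how high is the saddle point above the two molecules, how much energy does the whole reaction release, and how far does each number differ from level to level on the same structures?

All the structures come from one optimisation: the saddle point and the minima on both sides have their geometries from B3LYP-D3(BJ)/def2-SVP, and each other level below is a single point on them. For the numbers, the level is B3LYP-D3(BJ)/def2-SVP in the gas phase, the energies are given in electronic energy and a barrier is counted from the separated molecules, unless something else is named. The calculation gives a 5.3 kcal/mol barrier at B3LYP-D3(BJ)/def2-SVP in the gas phase, in electronic energy, above the separated molecules. The whole reaction comes to a reaction energy of -82.1 kcal/mol at B3LYP-D3(BJ)/def2-SVP in the gas phase, in electronic energy, between the separate, relaxed molecules of the two sides.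

Next name to take up: B3LYP/6-31G(d), which shares its opening with the geometry's level and carries another basis set. What does the saddle point come to there? These single points yield a 14.7 kcal/mol barrier at B3LYP/6-31G(d)//B3LYP-D3(BJ)/def2-SVP in the gas phase, in electronic energy, above the separated molecules. For the two ends of the step, they yield a reaction energy of -73.3 kcal/mol at B3LYP/6-31G(d)//B3LYP-D3(BJ)/def2-SVP in the gas phase, in electronic energy, between the separate, relaxed molecules of the two sides. With B3LYP-D3(BJ)/def2-SVP as the reference, B3LYP/6-31G(d)//B3LYP-D3(BJ)/def2-SVP gives a barrier, counted from the separated molecules, that is 9.4 kcal/mol higher, in electronic energy in the gas phase.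

Now the same basis set as the geometry's level, with another functional: PBE0-D3(BJ)/def2-SVP. Here the saddle point stands at a 5.3 kcal/mol barrier at PBE0-D3(BJ)/def2-SVP//B3LYP-D3(BJ)/def2-SVP in the gas phase, in electronic energy, above the separated molecules. The step as a whole has a reaction energy of -92.4 kcal/mol at PBE0-D3(BJ)/def2-SVP//B3LYP-D3(BJ)/def2-SVP in the gas phase, in electronic energy, between the separate, relaxed molecules of the two sides. Then, from B3LYP-D3(BJ)/def2-SVP to PBE0-D3(BJ)/def2-SVP//B3LYP-D3(BJ)/def2-SVP the barrier, counted from the separated molecules, moves by 0.0 kcal/mol: the two values count as about the same; both barriers are in electronic energy in the gas phase.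

The two remaining names open with the same Greek letter, and each has its own basis set. Take ωB97M-V/def2-TZVP to begin with. The single point on the saddle structure gives a 10.0 kcal/mol barrier at ωB97M-V/def2-TZVP//B3LYP-D3(BJ)/def2-SVP in the gas phase, in electronic energy, above the separated molecules. On the minima, the calculation arrives at a reaction energy of -87.4 kcal/mol at ωB97M-V/def2-TZVP//B3LYP-D3(BJ)/def2-SVP in the gas phase, in electronic energy, between the separate, relaxed molecules of the two sides. With B3LYP-D3(BJ)/def2-SVP as the reference, ωB97M-V/def2-TZVP//B3LYP-D3(BJ)/def2-SVP gives a barrier, counted from the separated molecules, that is 4.7 kcal/mol higher, in electronic energy in the gas phase.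

That leaves ωB97X-D/6-311+G(d,p). For the saddle point, the computed value is a 12.3 kcal/mol barrier at ωB97X-D/6-311+G(d,p)//B3LYP-D3(BJ)/def2-SVP in the gas phase, in electronic energy, above the separated molecules. The overall step stands at a reaction energy of -82.9 kcal/mol at ωB97X-D/6-311+G(d,p)//B3LYP-D3(BJ)/def2-SVP in the gas phase, in electronic energy, between the separate, relaxed molecules of the two sides. With B3LYP-D3(BJ)/def2-SVP as the reference, ωB97X-D/6-311+G(d,p)//B3LYP-D3(BJ)/def2-SVP gives a barrier, counted from the separated molecules, that is 7.0 kcal/mol higher, in electronic energy in the gas phase.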